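`CC[CH:6]=[N+:3]=[N-:8].FC(F)(F)[C:5]#[CH:4]`

Two bonds have to be made, C6-C5 and N8-C4, and none has to be broken outright. That much can be read from the structures. The first molecule, `CC[CH:6]=[N+:3]=[N-:8]`, carries an ethyl group on C6, and C6 is joined through N3 to the terminal N8. The second, `FC(F)(F)[C:5]#[CH:4]`, is an alkyne whose C5 bears the trifluoromethyl group and whose C4 bears a hydrogen. In the product `CC[C@H:6]1[N:3]=[N:8][CH:4]=[C:5]1C(F)(F)F` the atoms C6, N3, N8, C4 and C5 make up a ring of five. C6-N3 drops to a single bond, and C5-C4, drawn triple at the start, is drawn double at the end. The whole change is `CC[CH:6]=[N+:3]=[N-:8].FC(F)(F)[C:5]#[CH:4]>>CC[C@H:6]1[N:3]=[N:8][CH:4]=[C:5]1C(F)(F)F`.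

What has to be known before anything is claimed about this step? Where on the path does the energy reach its top? How high is that top? How far have C6-C5 and N8-C4 come at a given point? Does the path pass through a resting place on the way?

A bond's progress needs a yardstick, and here bond orders are Wiberg bond orders in the IAO basis. An energy needs a convention too: barriers are counted from the complex of the two partners; unless something else is named they are given in electronic energy, in the gas phase, at B3LYP-D3(BJ)/def2-SVP.

Take the resting place to begin with. According to the calculation, the path runs in one stage. At the saddle point the reacting atoms form a ring of five atoms.

Now walk from the reactant end. The things to look at are the two gaps between the molecules, from C6 to C5 and from N8 to C4, and the energy paid for holding them at that distance. On the way up, at 25% of the stretch of the path in which the bonds change the electronic energy at B3LYP-D3(BJ)/def2-SVP in the gas phase is 9.1 kcal/mol above the complex of the two partners, with C6-C5 at 2.37 Å (bond order 0.20), N8-C4 at 2.43 Å (0.18).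

Where is the top? In the computed path the transition state lies at 31% of the stretch of the path in which the bonds change. How is that position to be judged? By the yardstick named above, judged by how far the bond changes have come, the transition state is early.

How high is it? The path's own summit corresponds to a barrier in electronic energy above the complex of the two partners at B3LYP-D3(BJ)/def2-SVP in the gas phase that comes to 9.6 kcal/mol. A sceptic asks at once for a second opinion on the same geometry, and the second method returns a barrier in electronic energy above the complex of the two partners at ωB97M-V/def2-TZVP//B3LYP-D3(BJ)/def2-SVP in the gas phase that comes to 11.3 kcal/mol.

When does each of the two new bonds pass the midpoint of its change? For the carbon-carbon bond, C6-C5 reaches half of its change at 48% of the stretch of the path in which the bonds change. For the nitrogen-carbon bond, N8-C4 reaches half of its change at 56% of that stretch.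

What remains is the product end. There the same two distances are the ones to inspect, now as ring bonds, along with the energy of the closed ring against the starting complex: at 97% of the stretch of the path in which the bonds change the electronic energy at B3LYP-D3(BJ)/def2-SVP in the gas phase is 45.3 kcal/mol below the complex of the two partners, with C6-C5 at 1.55 Å (bond order 0.97), N8-C4 at 1.58 Å (0.99).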